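Which of the many numbers quoted for this step is "the barrier"?

Good question, and the drawing comes before any number: `C1[CH:2]=[CH:9][CH:3]=[CH:6]1.CC[C:1](C(=O)OC)=[CH2:7]>>CC[C@@:1]1(C(=O)OC)[C@H:6]2C[C@H:2]([CH:9]=[CH:3]2)[CH2:7]1`. In the open-chain molecule, C1 carries an ethyl group and a methoxycarbonyl group, while its neighbour C7 is a bare methylene end. In the five-membered ring, C2 and C6 each sit next to the ring's methylene carbon, and C9 and C3 lie between them, with double bonds C2-C9 and C3-C6.

The step drawn here, read from left to right, is a Diels-Alder reaction.

The new bonds are C2-C7 and C6-C1. C2-C9 drops to a single bond, as do C3-C6 and C7-C1, and C9-C3 rises to a double bond. How high is the saddle point on the way there? And does that height depend on the kind of energy you quote, on the method, on the surrounding medium?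

Let us fix a reference first. The setting, unless another is named: electronic energy, ωB97M-V/def2-TZVP//B3LYP-D3(BJ)/def2-SVP, the gas phase, with a barrier measured from the separated molecules. Here the calculation finds a 14.6 kcal/mol barrier at ωB97M-V/def2-TZVP//B3LYP-D3(BJ)/def2-SVP in the gas phase, in electronic energy, above the separated molecules.

Now walk through the kinds of energy, one at a time. The first stop is a 16.5 kcal/mol barrier at ωB97M-V/def2-TZVP//B3LYP-D3(BJ)/def2-SVP in the gas phase, in electronic energy with zero-point energy, above the separated molecules. The next stop is a 15.7 kcal/mol barrier at ωB97M-V/def2-TZVP//B3LYP-D3(BJ)/def2-SVP in the gas phase, in enthalpy, above the separated molecules. The enthalpy of activation is the enthalpy of the transition state minus that of the separated reactants, with zero-point and thermal contributions included in both.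

Free energy enters with a 29.8 kcal/mol barrier at ωB97M-V/def2-TZVP//B3LYP-D3(BJ)/def2-SVP in the gas phase, in free energy (harmonic, 1 atm), above the separated molecules. A different treatment of the low modes brings a 29.9 kcal/mol barrier at ωB97M-V/def2-TZVP//B3LYP-D3(BJ)/def2-SVP in the gas phase, in free energy (low modes after Grimme, 1 atm), above the separated molecules. The standard state is the remaining switch, and it brings a 27.9 kcal/mol barrier at ωB97M-V/def2-TZVP//B3LYP-D3(BJ)/def2-SVP in the gas phase, in free energy (harmonic, 1 M), above the separated molecules. With both switches thrown, the calculation arrives at a 28.0 kcal/mol barrier at ωB97M-V/def2-TZVP//B3LYP-D3(BJ)/def2-SVP in the gas phase, in free energy (low modes after Grimme, 1 M), above the separated molecules.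

Next, hold the geometries and vary the method. Keeping the structures of the saddle point and of the minima on both sides as B3LYP-D3(BJ)/def2-SVP gave them, the barrier in electronic energy above the separated molecules in the gas phase is 8.7 kcal/mol at B3LYP-D3(BJ)/def2-SVP, 10.4 kcal/mol at M06-2X/6-31G(d), 6.2 kcal/mol at PBE0-D3(BJ)/def2-SVP, 14.6 kcal/mol at ωB97X-D/6-311+G(d,p) and 14.6 kcal/mol at ωB97M-V/def2-TZVP. Set against the method that made the geometries, the comparison runs like this: going from B3LYP-D3(BJ)/def2-SVP to M06-2X/6-31G(d)//B3LYP-D3(BJ)/def2-SVP, in electronic energy in the gas phase, raises the barrier, counted from the separated molecules, by 1.7 kcal/mol. Likewise, going from B3LYP-D3(BJ)/def2-SVP to PBE0-D3(BJ)/def2-SVP//B3LYP-D3(BJ)/def2-SVP, in electronic energy in the gas phase, lowers the barrier, counted from the separated molecules, by 2.5 kcal/mol. And going from B3LYP-D3(BJ)/def2-SVP to ωB97X-D/6-311+G(d,p)//B3LYP-D3(BJ)/def2-SVP, in electronic energy in the gas phase, raises the barrier, counted from the separated molecules, by 5.9 kcal/mol.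

The surrounding medium comes last. For one solvent, the barrier, counted from the separated molecules, moves by 0.3 kcal/mol on the way from the gas phase into a conductor-like polarizable continuum model of acetonitrile, at B3LYP-D3(BJ)/def2-SVP, in electronic energy: the two values count as about the same, and the barrier, counted from the separated molecules, moves by 1.0 kcal/mol on the way from the gas phase into the SMD (solvation model based on density) continuum model of acetonitrile, at B3LYP-D3(BJ)/def2-SVP, in electronic energy: the two values count as about the same. For the other, the barrier, counted from the separated molecules, moves by 0.2 kcal/mol on the way from the gas phase into a conductor-like polarizable continuum model of toluene, at B3LYP-D3(BJ)/def2-SVP, in electronic energy: the two values count as about the same, and the barrier, counted from the separated molecules, rises by 1.2 kcal/mol on the way from the gas phase into the SMD (solvation model based on density) continuum model of toluene, at B3LYP-D3(BJ)/def2-SVP, in electronic energy.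

Finally, where does the step lead? The step has a -19.6 kcal/mol reaction energy at B3LYP-D3(BJ)/def2-SVP in the gas phase, in electronic energy, between the minima at the two ends of the path. It also has a -24.6 kcal/mol reaction energy at ωB97M-V/def2-TZVP//B3LYP-D3(BJ)/def2-SVP in the gas phase, in electronic energy, between the minima at the two ends of the path.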